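Bonds to make and break, by label, for `O=[S:5]1(=O)[CH2:8][CH:3]=[CH:1][C:4](Br)=[CH:2][CH2:6]1>>O=[S:5]=O.Br/[C:4](=[CH:1]/[CH:3]=[CH2:8])[CH:2]=[CH2:6]`: C8-S5 and C6-S5 break, and no pair of atoms gets a bond it lacks on the left. As drawn, from left to right, this step is a cheletropic loss of sulfur dioxide from a 2,7-dihydrothiepine 1,1-dioxide to a hexa-1,3,5-triene whose middle double bond is cis along the chain.

On the left stands one molecule, a seven-membered ring of one sulfur and six carbons. S5 carries two oxygens, each by a double bond, and its two ring neighbours are C8 and C6, both methylene carbons. From C8 the ring runs through C3, C1, C4 and C2 to C6, with double bonds at C3-C1 and C4-C2. Bromine sits on C4, which has no hydrogen; C3, C1 and C2 carry one hydrogen each. On the right stand two separate molecules. One is sulfur dioxide, made of S5 and its two oxygens. The other is an open chain of six carbons with C8 and C6 as its methylene ends and the bromine on C4, an atom of the middle double bond. Along that chain, C8-C3 rises to a double bond, C1-C4 rises to a double bond and C2-C6 rises to a double bond. C3-C1 drops to a single bond, and C4-C2 drops to a single bond.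

Only the level of the energy changes: the geometries are those of B3LYP-D3(BJ)/def2-SVP; the comparison is of electronic energies in the gas phase; each reaction energy is taken between the separate, relaxed molecules of the two sides. This step's reaction energy is 2.3 kcal/mol at B3LYP/def2-SVP and 11.3 kcal/mol at B3LYP-D3(BJ)/def2-SVP, a shift of +9.0 kcal/mol. In this class, with 137 steps counted, the median shift is +8.9 kcal/mol and eight of ten fall between +8.4 kcal/mol and +9.9 kcal/mol; this step is among those counted and lies inside that span. As to a further step of the class, the reaction energy at B3LYP-D3(BJ)/def2-SVP is estimated as the one at B3LYP/def2-SVP plus 8.9 kcal/mol; the margin is 1.0 kcal/mol, as far as that span reaches from the median; it is the shift's spread that the margin measures: how near either level comes to the true value is another matter. Worked on this step, 2.3 kcal/mol plus 8.9 kcal/mol makes 11.2 kcal/mol; at B3LYP-D3(BJ)/def2-SVP the calculation gives 11.3 kcal/mol; 0.1 kcal/mol apart, inside the margin. With the geometries unchanged, a better level, ωB97M-V/def2-TZVP, gives this step a reaction energy of +19.7 kcal/mol.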